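Read the groups at the reacting atoms off the reaction as drawn: `[CH:7]#[N+:4][CH2-:8].C[C:5]1=[CH:1]C1>>C[C@@:5]12C[C@@H:1]1[CH2:8][N:4]=[CH:7]2`.

As drawn, from left to right, this step is a 1,3-dipolar cycloaddition of a nitrile ylide to an alkene.

What does the first molecule, `[CH:7]#[N+:4][CH2-:8]`, bring? It is an open chain of three heavy atoms: C7, N4, C8. C7 is a terminal carbon with one hydrogen, and a triple bond joins it to N4. N4 bears the formal positive charge and carries no hydrogen. C8 is a methylene end with the formal negative charge, and a single bond joins it to N4. No further group sits on this molecule.

What does the second molecule, `C[C:5]1=[CH:1]C1`, bring? It is a cyclopropene: a three-membered ring with a double bond between C5 and C1. C5 bears a methyl group and no hydrogen. C1 bears one hydrogen. The third ring atom is an unlabelled methylene group, bonded to both C5 and C1. The methyl group is the one substituent on the double bond, and it stands on C5.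

Which bonds change? Two bonds form, both between the two molecules. C7-C5 forms and links the hydrogen-bearing end of the chain to the methyl-bearing ring carbon. C8-C1 forms and links the methylene end to the ring carbon that bears hydrogen. C5-C1 drops to a single bond.

What is new in the product, `C[C@:5]12[CH:7]=[N:4][CH2:8][C@H:1]1C2`? It has a five-membered ring of C5, C1, C8, N4 and C7, fused to the three-membered ring at C5 and C1. C5 now bears four carbon neighbours, the methyl group among them. N4 is a neutral ring nitrogen with a double bond to C7.

B3LYP-D3(BJ)/def2-SVP, gas phase, for energies, geometries and harmonic frequencies alike; in this class two molecules meet at the saddle point, and both barriers count from the separated molecules.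

Vibrations keep half a quantum each even at absolute zero: the zero-point energy; its change on the way to the saddle point goes into the barrier.

In electronic energy 2.6 kcal/mol, with zero-point energy 3.9 kcal/mol: this reaction's correction comes to +1.3 kcal/mol.

104 reactions of the class are counted: their median correction is +1.4 kcal/mol, and four of five run from +1.0 kcal/mol to +1.6 kcal/mol.

Adding 1.4 kcal/mol to the electronic barrier of each of these reactions gave the one with zero-point energy to within 0.4 kcal/mol in at least four cases in five: the margin to keep.

For this reaction the sum is 4.0 kcal/mol, the computed barrier 3.9 kcal/mol: a gap of 0.1 kcal/mol, inside the margin.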